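Frontier orbitals of the two molecules, to start with: partner A is `[CH:1]#[N+:5][N-:2]c1ccccc1`, which bears C1, N2 and N5, and partner B is `C[C:8](=[O:3])CC(F)F`, which bears O3 and C8. Partner A has the HOMO of partner A at -5.9 eV at B3LYP-D3(BJ)/def2-SVP and the LUMO of partner A at -1.5 eV at B3LYP-D3(BJ)/def2-SVP. Partner B has the HOMO of partner B at -7.3 eV at B3LYP-D3(BJ)/def2-SVP and the LUMO of partner B at -0.9 eV at B3LYP-D3(BJ)/def2-SVP. Which filled orbital sits closest to which empty one? The gap from the HOMO of partner B to the LUMO of partner A at B3LYP-D3(BJ)/def2-SVP, 5.8 eV, is larger than the gap from the HOMO of partner A to the LUMO of partner B at B3LYP-D3(BJ)/def2-SVP, 5.0 eV. Which way charge actually moves stays open for now.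

Now the drawing, for later me: `c1ccc([N-:2][N+:5]#[CH:1])cc1.C[C:8](CC(F)F)=[O:3]>>C[C@@:8]1(CC(F)F)[N:2](c2ccccc2)[N:5]=[CH:1][O:3]1`. The step drawn here, read from left to right, is a 1,3-dipolar cycloaddition of a nitrile imine to a carbonyl group.

Partner A, atom by atom: C1 carries one hydrogen and a triple bond to N5, N5 has the formal positive charge, and N2 has the formal negative charge and the phenyl ring. In partner B, C8 is the carbonyl carbon, double-bonded to O3, with a methyl group and a difluoroethyl chain on it. C1-O3 and N2-C8 are the two bonds that form, so a ring of five atoms closes: C1, O3, C8, N2 and N5. O3-C8 drops to a single bond. C1-N5 is drawn triple on the left and double on the right. The phenyl ring stays on N2, and C8 keeps both of its carbon groups as a ring carbon.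

Before any comparison of bonds, a note on terms: bond orders are Wiberg bond orders in the IAO basis and charges are IAO charges, at B3LYP-D3(BJ)/def2-SVP. How far have the new bonds come at the saddle point, and does one outrun the other? Do the bonds change in one go or in stages?

The optimised transition state has lengths of 2.03 Å for C1-O3 and 2.23 Å for N2-C8 at the transition state. The finished ring has C1-O3 measuring 1.36 Å at the product end of the path and N2-C8 measuring 1.49 Å. Bond orders at the saddle point give C1-O3 with a bond order of 0.28 at the transition state and N2-C8 with a bond order of 0.27. The two forming bonds have made 27% of their change in bond order on average, and at the transition state, N2-C8 and C1-O3 are about equally far along. The bonds already present in the partners show C1-N5 with a bond order of 2.17 at the transition state, O3-C8 with a bond order of 1.55 and N5-N2 with a bond order of 1.34. This is an early transition state. Along the path the bonds change in one stage.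

Back to the orbital question: which partner gives electrons? Partner A has given up 0.11 e of charge at the transition state, and partner B has taken up 0.11 e of charge at the transition state.

Last, the energies. Unless something else is named, an energy here is an electronic energy at ωB97M-V/def2-TZVP on geometries from B3LYP-D3(BJ)/def2-SVP in the gas phase and a barrier is counted from the complex of the two partners. How high is the climb? The calculation gives a barrier that comes to 12.2 kcal/mol above the complex of the two partners, in electronic energy at ωB97M-V/def2-TZVP//B3LYP-D3(BJ)/def2-SVP in the gas phase. Where does the step end? It closes with a reaction energy of -45.4 kcal/mol between the minima at the two ends of the path, in electronic energy at ωB97M-V/def2-TZVP//B3LYP-D3(BJ)/def2-SVP in the gas phase.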